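`CCC(=O)[C@@H:6]1[CH:2]=[N:1][CH2:7]1`

The bonds that have to be made and broken all lie among the four atoms C6, C2, N1 and C7 of `CCC(=O)[C@@H:6]1[CH:2]=[N:1][CH2:7]1>>CCC(=O)/[CH:6]=[CH:2]\[N:1]=[CH2:7]`. The left side is `CCC(=O)[C@@H]1C=NC1` and the right side is `C=N/C=C\C(=O)CC`. The step drawn here, read from left to right, is a four-electron ring opening of a 1-azetine.

Start with the left-hand molecule and walk round its ring. C6 is joined to C2, C2 is double-bonded to N1, N1 is joined to C7, and C7 is bonded back to C6. That makes a four-membered ring with three carbons and one nitrogen. C2 carries one hydrogen and is the carbon end of the imine. N1 carries no hydrogen and has no group outside the ring. C7 is a methylene carbon between N1 and C6. C6 is the one substituted ring atom: it bears a hydrogen and a propanoyl group, with the ketone carbon attached directly to C6 and an ethyl group on the other side of the carbonyl. With four different groups on it, C6 is drawn as a stereocentre.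

Now the changes, bond by bond. C6-C7 breaks, and it is the one bond on the list that is lost outright. C6-C2 rises to a double bond. N1-C7 rises to a double bond. C2-N1 drops to a single bond. Every hydrogen stays on the atom that carried it, and the propanoyl group is drawn the same on both sides.

The right-hand molecule is therefore an open chain and an isomer of the left-hand one. Read along it from the ketone: the carbonyl carbon, then C6 double-bonded to C2, then C2 singly bonded to N1, then N1 double-bonded to C7. C7 has become a methylene end of the chain, and C6 sits at the opposite end of the same four atoms, where it bears the ketone carbon and its hydrogen. The double bond between C6 and C2 stands directly beside the carbonyl group, and C6 has stopped being a stereocentre.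

A bond's progress is the share made of its change in Wiberg bond order from end to end of the path; the energies, electronic, in the gas phase, at B3LYP-D3(BJ)/def2-SVP, count from the minimum at the reactant end of the path. This step's barrier is 28.8 kcal/mol and its reaction energy -9.6 kcal/mol. The saddle point has C6-C7 at 2.13 Å (bond order 0.54). The 284 steps of its class, computed alike, have a median of 46% for how far the breaking bond has come at the saddle point, and eight of ten lie between 44% and 50%; here it is 46%: this step lies inside that span. These steps split at their median reaction energy, -6.2 kcal/mol: the more downhill half has its saddle points at a median of 45%, the other half at 47%: in this class the bonds have come less far at the saddle points of the more downhill steps; this step is of the more downhill half. Its class beside two others computed alike, in the order of their median reaction energies; each gives that median and the median of how far the bonds have come at the saddle points: 222 steps of the kind a diimide reduction of an alkene: -71.4 kcal/mol, 21%; 614 steps of the kind a hetero-Diels-Alder reaction of a diene with a heterodienophile: -15.4 kcal/mol, 43%; this step's own class, 284 steps: -6.2 kcal/mol, 46%. A next step of this step's class has 4 points to allow for around the class's median: eight of ten or more of its steps keep within that; less far the more downhill that next step is.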